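`COC(=O)c1ccc(-c2cc[n:7][c:6]([N:2]=[N+:9]=[N-:5])c2)cc1`

One bond has to be made and none has to be broken: N7-N5 forms, joining the pyridine nitrogen N7 to the terminal azide nitrogen N5, and in the same step C6-N2 gains double-bond character. With its labels, the whole change reads `COC(=O)c1ccc(-c2cc[n:7][c:6]([N:2]=[N+:9]=[N-:5])c2)cc1>>COC(=O)c1ccc(-c2cc[n:7]3[c:6](c2)[n:2][n:9][n:5]3)cc1`.

The reactant is `COC(=O)c1ccc(-c2cc[n:7][c:6]([N:2]=[N+:9]=[N-:5])c2)cc1`. It holds two aromatic rings, a pyridine and a benzene ring, joined by a single carbon-carbon bond. The pyridine carries an azide on C6, the carbon right beside N7. That azide is a straight-drawn chain of three nitrogens: N2 sits on C6, N9 is the middle atom with a formal plus charge, and N5 is the end atom with a formal minus charge. The chain and N7 are both attached to C6, so a link from the end of the chain back to N7 closes a ring. One molecule goes in and one comes out, and no second partner takes part.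

As for the neighbours, N7 carries no substituent in the reactant. Its other ring neighbour is a carbon bearing hydrogen, and the third neighbour of C6 is also a carbon bearing hydrogen. The benzene ring stands on the pyridine carbon across the ring from N7, and it carries a methyl ester group at its own opposite carbon.

The product is `COC(=O)c1ccc(-c2cc[n:7]3[n:5][n:9][n:2][c:6]3c2)cc1`. It has a six-membered ring, the old pyridine, fused to a new five-membered tetrazole ring of four nitrogens and one carbon. The new ring runs N7, C6, N2, N9, N5 and back to N7, and it shares N7 and C6 with the six-membered ring. The drawing of the product has no formal charges. The benzene ring stays on the same carbon across from N7, with its ester group at the far end.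

This reaction's class has a card, which rests on 57 reactions of our own computing; each is, as drawn, an azide-tetrazole ring closure, and has a path that joins its two ends; all of them start from a 2-azidopyridine with a group at position 4. A barrier counts from the minimum at the reactant end of the path; all energies are electronic, at ωB97M-V/def2-TZVP//B3LYP-D3(BJ)/def2-SVP in the gas phase. The card's median barrier is 20.1 kcal/mol, and eight of ten of its barriers lie between 19.7 kcal/mol and 20.4 kcal/mol. Tried on its own members, each left out in turn, the median of the others misses the calculated barrier by 0.2 kcal/mol on the mean; 100% of these estimates lie within two kcal/mol. Left out in its turn, this reaction is given 20.1 kcal/mol. Computed for this reaction itself, the barrier is 20.1 kcal/mol. Against the card's middle eight tenths this barrier lies inside the span. The estimate came out exactly right, to the tenth; the card's mean error is 0.2 kcal/mol. At the saddle point, for N7-N5 the card's middle eight tenths run from 1.97 Å to 1.99 Å, the card's estimate is 1.98 Å, the calculated length 1.98 Å. By how far its bonds have changed, this is an early transition state.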